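Take `CC[S@@:4](=[O:8])[S:3][CH2:6]c1ccccc1` group by group, the way a chemist reads any new substrate. S4 carries an ethyl group and a double bond to O8, and its third bond runs to S3. S3 is joined to C6, and C6 carries a phenyl ring and two hydrogens, one of them H6. Walk from O8 through S4, S3 and C6 and you arrive at H6, so that oxygen and that hydrogen stand at the two ends of a short chain.

The step as drawn is `CC[S@@:4](=[O:8])[S:3][CH2:6]c1ccccc1>>CC[S:4][OH:8].c1ccc([CH:6]=[S:3])cc1`. As drawn, from left to right, this step is a syn elimination of a thiosulfinate over five centres, giving a thiocarbonyl compound and a sulfenic acid.

Setting the two sides against each other, H6-O8 forms, while H6-C6 and S3-S4 break. C6-S3 rises to a double bond, and S4-O8 drops to a single bond. The ethyl group stays on S4 and the phenyl ring stays on C6.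

Anyone planning around this step wants plain answers. How high is the barrier? What energy separates the two sides? And how far do those two answers differ from one level of theory to another?

The saddle point and the minima on both sides were optimised at B3LYP-D3(BJ)/def2-SVP, and at that saddle point the reacting atoms form a ring of five atoms. Each further level below is a single-point energy on those structures.

To keep the bookkeeping straight, unless something else is named, barriers are counted from the reactant at its lowest located minimum and given in electronic energy, in the gas phase, at B3LYP-D3(BJ)/def2-SVP. For the climb, the calculation arrives at a 15.0 kcal/mol barrier at B3LYP-D3(BJ)/def2-SVP in the gas phase, in electronic energy, above the reactant at its lowest located minimum. Between the two ends of the step stands a 13.0 kcal/mol reaction energy at B3LYP-D3(BJ)/def2-SVP in the gas phase, in electronic energy, between the separate, relaxed molecules of the two sides.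

What happens when the functional stays and only the basis set changes, as in B3LYP-D3(BJ)/def2-TZVP? The climb comes out as a 23.0 kcal/mol barrier at B3LYP-D3(BJ)/def2-TZVP//B3LYP-D3(BJ)/def2-SVP in the gas phase, in electronic energy, above the reactant at its lowest located minimum. The two sides are separated by a 20.1 kcal/mol reaction energy at B3LYP-D3(BJ)/def2-TZVP//B3LYP-D3(BJ)/def2-SVP in the gas phase, in electronic energy, between the separate, relaxed molecules of the two sides. From B3LYP-D3(BJ)/def2-SVP to B3LYP-D3(BJ)/def2-TZVP//B3LYP-D3(BJ)/def2-SVP the barrier, counted from the reactant at its lowest located minimum, rises by 8.0 kcal/mol; both barriers are in electronic energy in the gas phase.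

Now go back to the first basis set and change the functional, which makes ωB97X-D/def2-SVP. Here the saddle point stands at an 18.8 kcal/mol barrier at ωB97X-D/def2-SVP//B3LYP-D3(BJ)/def2-SVP in the gas phase, in electronic energy, above the reactant at its lowest located minimum. For the two ends there is an 11.0 kcal/mol reaction energy at ωB97X-D/def2-SVP//B3LYP-D3(BJ)/def2-SVP in the gas phase, in electronic energy, between the separate, relaxed molecules of the two sides. From B3LYP-D3(BJ)/def2-SVP to ωB97X-D/def2-SVP//B3LYP-D3(BJ)/def2-SVP the barrier, counted from the reactant at its lowest located minimum, rises by 3.8 kcal/mol; both barriers are in electronic energy in the gas phase.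

That same functional can be paired with another basis set, in ωB97X-D/6-311+G(d,p). This pairing yields a 22.5 kcal/mol barrier at ωB97X-D/6-311+G(d,p)//B3LYP-D3(BJ)/def2-SVP in the gas phase, in electronic energy, above the reactant at its lowest located minimum. Its figure for the two sides is a 10.3 kcal/mol reaction energy at ωB97X-D/6-311+G(d,p)//B3LYP-D3(BJ)/def2-SVP in the gas phase, in electronic energy, between the separate, relaxed molecules of the two sides. From B3LYP-D3(BJ)/def2-SVP to ωB97X-D/6-311+G(d,p)//B3LYP-D3(BJ)/def2-SVP the barrier, counted from the reactant at its lowest located minimum, rises by 7.5 kcal/mol; both barriers are in electronic energy in the gas phase.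

Keep that basis set and swap the functional, and the level is M06-2X/6-311+G(d,p). The climb is now a 19.8 kcal/mol barrier at M06-2X/6-311+G(d,p)//B3LYP-D3(BJ)/def2-SVP in the gas phase, in electronic energy, above the reactant at its lowest located minimum. Across the step stands an 8.5 kcal/mol reaction energy at M06-2X/6-311+G(d,p)//B3LYP-D3(BJ)/def2-SVP in the gas phase, in electronic energy, between the separate, relaxed molecules of the two sides. From B3LYP-D3(BJ)/def2-SVP to M06-2X/6-311+G(d,p)//B3LYP-D3(BJ)/def2-SVP the barrier, counted from the reactant at its lowest located minimum, rises by 4.8 kcal/mol; both barriers are in electronic energy in the gas phase.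

One more functional remains, on the basis set of the second level. The calculation here reaches a 22.8 kcal/mol barrier at PBE0-D3(BJ)/def2-TZVP//B3LYP-D3(BJ)/def2-SVP in the gas phase, in electronic energy, above the reactant at its lowest located minimum. For the two sides it has a 23.8 kcal/mol reaction energy at PBE0-D3(BJ)/def2-TZVP//B3LYP-D3(BJ)/def2-SVP in the gas phase, in electronic energy, between the separate, relaxed molecules of the two sides. From B3LYP-D3(BJ)/def2-SVP to PBE0-D3(BJ)/def2-TZVP//B3LYP-D3(BJ)/def2-SVP the barrier, counted from the reactant at its lowest located minimum, rises by 7.8 kcal/mol; both barriers are in electronic energy in the gas phase. Outside that comparison, ωB97M-V/def2-TZVP, which benchmarks usually find more accurate, gives this step a barrier of 26.6 kcal/mol and a reaction energy of +19.0 kcal/mol on the same geometries.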